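In `CC[C:2](=[C:7]=[O:8])[C:4](C)=[O:6].C[C:10]#[C:9]C>>CC[c:2]1[c:7](=[O:8])[c:9](C)[c:10](C)[o:6][c:4]1C`, an ethyl group sits on C2, which is flanked by the ketene carbon C7 and the carbonyl carbon C4. C4 carries a methyl group and the carbonyl oxygen O6, C7 carries O8, and each alkyne carbon, C9 and C10, bears one methyl group. As drawn, O6-C10 and C7-C9 form. O6-C4 drops to a single bond, C2-C7 drops to a single bond, C9-C10 drops to a double bond, and C4-C2 rises to a double bond. The product `CC[c:2]1[c:4](C)[o:6][c:10](C)[c:9](C)[c:7]1=[O:8]` has a six-membered ring made up of C2, C7, C9, C10, O6 and C4.

As drawn, from left to right, this step is a [4+2] cycloaddition of an alpha-oxoketene with an alkyne to a 4H-pyran-4-one.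

The forecaster pictured O6, C4, C2 and C7 as a four-atom unit and C9 and C10 as its two-atom partner. The forecaster reasoned that C7 would be strongly electrophilic and that O6 would be nucleophilic. The methyl groups on the alkyne were expected to raise the energy of its pi system and help that pairing. The forecaster expected an alkyne with its stiffer pi bond to be a poorer partner than an alkene. The forecaster concluded that a neutral cycloaddition of this kind would need some activation. For the overall energy, the forecaster reasoned that two pi bonds would be exchanged for two sigma bonds. The loss of the cumulene, the conversion of the alkyne and the conjugated product ring should each contribute to the reaction energy.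

What, then, does the height of the saddle point amount to? In this discussion, what follows is electronic energy at ωB97M-V/def2-TZVP on geometries from B3LYP-D3(BJ)/def2-SVP in the gas phase wherever nothing else is named, with each barrier counted from the separated molecules. The calculation places the transition state at a barrier in electronic energy above the separated molecules at ωB97M-V/def2-TZVP//B3LYP-D3(BJ)/def2-SVP in the gas phase that comes to 23.5 kcal/mol. The blind forecast of 21.0 kcal/mol for the barrier in electronic energy above the separated molecules at ωB97M-V/def2-TZVP//B3LYP-D3(BJ)/def2-SVP in the gas phase was 2.5 kcal/mol too low.

That figure is one of several valid ways to quote the same saddle point. Zero-point motion comes in with a barrier in electronic energy with zero-point energy above the separated molecules at ωB97M-V/def2-TZVP//B3LYP-D3(BJ)/def2-SVP in the gas phase that comes to 24.7 kcal/mol. Enthalpy comes next, with a barrier in enthalpy above the separated molecules at ωB97M-V/def2-TZVP//B3LYP-D3(BJ)/def2-SVP in the gas phase that comes to 23.8 kcal/mol. The free energy of activation is the difference in Gibbs free energy between the transition state and the chosen starting point, the quantity that enters a rate expression. The harmonic treatment yields a barrier in free energy (harmonic, 1 atm) above the separated molecules at ωB97M-V/def2-TZVP//B3LYP-D3(BJ)/def2-SVP in the gas phase that comes to 37.6 kcal/mol. Next comes a barrier in free energy (low modes after Grimme, 1 atm) above the separated molecules at ωB97M-V/def2-TZVP//B3LYP-D3(BJ)/def2-SVP in the gas phase that comes to 37.4 kcal/mol. The standard state is the remaining variable, and here the calculation arrives at a barrier in free energy (harmonic, 1 M) above the separated molecules at ωB97M-V/def2-TZVP//B3LYP-D3(BJ)/def2-SVP in the gas phase that comes to 35.7 kcal/mol. Beside it stands a barrier in free energy (low modes after Grimme, 1 M) above the separated molecules at ωB97M-V/def2-TZVP//B3LYP-D3(BJ)/def2-SVP in the gas phase that comes to 35.5 kcal/mol.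

Every barrier so far is counted from the separated molecules. The reactant end of the path is a minimum of its own, the complex of the two partners. From that minimum the calculation finds a barrier in electronic energy above the complex of the two partners at ωB97M-V/def2-TZVP//B3LYP-D3(BJ)/def2-SVP in the gas phase that comes to 26.7 kcal/mol. The same zero also yields a barrier in free energy (low modes after Grimme, 1 M) above the complex of the two partners at ωB97M-V/def2-TZVP//B3LYP-D3(BJ)/def2-SVP in the gas phase that comes to 28.7 kcal/mol.

The step leads on to the pyranone. The path delivers a reaction energy in electronic energy between the minima at the two ends of the path at ωB97M-V/def2-TZVP//B3LYP-D3(BJ)/def2-SVP in the gas phase that comes to -54.1 kcal/mol. Its geometry level shows a reaction energy in electronic energy between the minima at the two ends of the path at B3LYP-D3(BJ)/def2-SVP in the gas phase that comes to -58.2 kcal/mol. The separate molecules show a reaction energy in electronic energy between the separate, relaxed molecules of the two sides at ωB97M-V/def2-TZVP//B3LYP-D3(BJ)/def2-SVP in the gas phase that comes to -57.3 kcal/mol. The blind forecast of -60.0 kcal/mol for the reaction energy in electronic energy between the separate, relaxed molecules of the two sides at ωB97M-V/def2-TZVP//B3LYP-D3(BJ)/def2-SVP in the gas phase was 2.7 kcal/mol too low.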